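`FC(F)(F)[C:5]([CH:3]=[CH2:1])=[CH2:9].C[C:2](C)=[CH:7]C(=O)C(F)(F)F`

C5 carries a trifluoromethyl group and sits between C3 and C9. C2 carries two methyl groups, and its neighbour C7 carries a trifluoroacetyl group. The reaction as drawn: `FC(F)(F)[C:5]([CH:3]=[CH2:1])=[CH2:9].C[C:2](C)=[CH:7]C(=O)C(F)(F)F>>C[C:2]1(C)[CH2:1][CH:3]=[C:5](C(F)(F)F)[CH2:9][C@H:7]1C(=O)C(F)(F)F`. The step drawn here, read from left to right, is a Diels-Alder reaction. Two bonds form, C1-C2 and C9-C7, and they close a ring of six carbons. C3-C5 rises to a double bond, while C1-C3, C5-C9 and C2-C7 each drop to a single bond. The transition state in these notes is exo, with the trifluoroacetyl carbonyl group s-cis to the C2-C7 double bond.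

From the structures one would expect the trifluoroacetyl group to make the C2-C7 partner a willing acceptor. The forecaster reasoned that the trifluoromethyl group on C5 would pull density out of the diene, so that the pairing would be only mildly matched. The forecaster expected the two methyl groups on C2 to make C1-C2 a hard bond to form. The forecaster judged that these two handicaps would outweigh the acceptor and push the barrier up. Two pi bonds becoming two sigma bonds should release a great deal of energy. The forecaster thought that a quaternary C2 next to the ketone-bearing C7 would trim that gain. The forecaster expected the trifluoromethyl group on the new ring double bond to trim it as well. The ring should still lie clearly below the separated molecules.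

Now the energies. Energies are given in electronic energy at ωB97M-V/def2-TZVP//B3LYP-D3(BJ)/def2-SVP in the gas phase and a barrier is counted from the separated molecules, unless something else is named. The calculation places the saddle point at a barrier of 19.0 kcal/mol above the separated molecules, in electronic energy at ωB97M-V/def2-TZVP//B3LYP-D3(BJ)/def2-SVP in the gas phase. The blind forecast of 27.0 kcal/mol for the barrier in electronic energy above the separated molecules at ωB97M-V/def2-TZVP//B3LYP-D3(BJ)/def2-SVP in the gas phase proved 8.0 kcal/mol too high.

Next, the kind of energy. Zero-point energy is the vibrational energy that a molecule keeps even in its lowest vibrational state. With that term included, the saddle point stands at a barrier of 21.0 kcal/mol above the separated molecules, in electronic energy with zero-point energy at ωB97M-V/def2-TZVP//B3LYP-D3(BJ)/def2-SVP in the gas phase. Enthalpy comes next, with a barrier of 20.2 kcal/mol above the separated molecules, in enthalpy at ωB97M-V/def2-TZVP//B3LYP-D3(BJ)/def2-SVP in the gas phase. Free energy brings a barrier of 35.3 kcal/mol above the separated molecules, in free energy (harmonic, 1 atm) at ωB97M-V/def2-TZVP//B3LYP-D3(BJ)/def2-SVP in the gas phase. Treating the low modes after Grimme gives a barrier of 36.1 kcal/mol above the separated molecules, in free energy (low modes after Grimme, 1 atm) at ωB97M-V/def2-TZVP//B3LYP-D3(BJ)/def2-SVP in the gas phase. Moving the standard state gives a barrier of 34.2 kcal/mol above the separated molecules, in free energy (low modes after Grimme, 1 M) at ωB97M-V/def2-TZVP//B3LYP-D3(BJ)/def2-SVP in the gas phase.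

Then the starting point of the count. The two partners also form a complex at the reactant end of the path, and from that minimum the climb comes out as a barrier of 24.6 kcal/mol above the complex of the two partners, in electronic energy at ωB97M-V/def2-TZVP//B3LYP-D3(BJ)/def2-SVP in the gas phase. The same saddle point, with the low modes after Grimme, shows a barrier of 28.1 kcal/mol above the complex of the two partners, in free energy (low modes after Grimme, 1 atm) at ωB97M-V/def2-TZVP//B3LYP-D3(BJ)/def2-SVP in the gas phase. Counted from the complex of the two partners the barrier in electronic energy at B3LYP-D3(BJ)/def2-SVP in the gas phase is 8.3 kcal/mol higher than counted from the separated molecules. The depth of the complex is no sharp number here: in a double-zeta basis close partners borrow each other's basis functions, and that lowers both the complex and the transition state by a few kcal/mol against the separated molecules.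

Last, where the step leads. The path closes with a -39.1 kcal/mol reaction energy between the minima at the two ends of the path, in electronic energy at ωB97M-V/def2-TZVP//B3LYP-D3(BJ)/def2-SVP in the gas phase. The same two minima show a -34.5 kcal/mol reaction energy between the minima at the two ends of the path, in electronic energy at B3LYP-D3(BJ)/def2-SVP in the gas phase. The two sides, taken apart, show a -44.8 kcal/mol reaction energy between the separate, relaxed molecules of the two sides, in electronic energy at ωB97M-V/def2-TZVP//B3LYP-D3(BJ)/def2-SVP in the gas phase. The blind forecast of -27.0 kcal/mol for the reaction energy in electronic energy between the separate, relaxed molecules of the two sides at ωB97M-V/def2-TZVP//B3LYP-D3(BJ)/def2-SVP in the gas phase proved 17.8 kcal/mol too high.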